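Look at what sits on the reacting atoms in the reaction as drawn: `c1ccc([N-:9][N+:1]#[CH:8])cc1.[CH2:6]=[O:2]>>c1ccc([N:9]2[N:1]=[CH:8][O:2][CH2:6]2)cc1`. As drawn, from left to right, this step is a 1,3-dipolar cycloaddition of a nitrile imine to a carbonyl group.

Start with the nitrile imine, `c1ccc([N-:9][N+:1]#[CH:8])cc1`. It holds a chain of three reacting atoms: C8, N1 and N9. What is on the ends of that chain? N9 bears a phenyl ring and a formal negative charge. C8 bears one hydrogen and is joined to N1 by a triple bond. N1, in the middle, carries a formal positive charge and has no group of its own. So the phenyl ring stands on one end of the chain, and the other end has its hydrogen alone.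

Now the partner, `[CH2:6]=[O:2]`, which is formaldehyde. C6 bears two hydrogens, and O2 is joined to it by a double bond. The carbonyl group carries nothing else.

Which bonds have to change? Two bonds form, and each joins an end of the chain to an atom of the carbonyl group. C8-O2 is a new bond between the hydrogen-bearing carbon and the oxygen. N9-C6 is a new bond between the phenyl-bearing nitrogen and the methylene carbon. C8-N1 drops from a triple to a double bond. O2-C6 drops to a single bond. At the saddle point the reacting atoms form a ring of five atoms.

And what is new in the product, `[CH:8]1=[N:1][N:9](c2ccccc2)[CH2:6][O:2]1`? It has a five-membered ring of two nitrogens, one oxygen and two carbons. C8 keeps its hydrogen, C6 its two, and N9 its phenyl ring, and the formal charges of the chain are gone.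

Barriers from the separated molecules, in electronic energy, in the gas phase, on geometries optimised at B3LYP-D3(BJ)/def2-SVP. The barrier of this step: 6.6 kcal/mol at B3LYP/def2-SVP; 2.3 kcal/mol at B3LYP-D3(BJ)/def2-SVP; the move, -4.3 kcal/mol. Over 35 steps of the class, computed alike, that change has a median of -6.5 kcal/mol; its middle eight tenths run from -8.2 kcal/mol to -4.3 kcal/mol: this step lies at the upper edge of that span. A next step of this class computed alike: its barrier at B3LYP/def2-SVP plus the class's median, give or take 2.2 kcal/mol, is what to expect at B3LYP-D3(BJ)/def2-SVP: it held in eight of ten or more of these steps. On this step itself 6.6 kcal/mol with the median added gives 0.1 kcal/mol, 2.2 kcal/mol from the 2.3 kcal/mol at B3LYP-D3(BJ)/def2-SVP: within that allowance; without the median added the miss is 4.3 kcal/mol; this step is one of the 35 steps counted.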